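`O=[C:7]=[C:2](F)F.CC[C:5]#[C:9]C1CCC1`

Let's start with what stands on the board. In one partner, C2 carries two fluorine atoms and is double-bonded to C7, and C7 carries the oxygen. In the other partner, C5 and C9 share a triple bond, with an ethyl group on C5 and a cyclobutyl group on C9. Here is the reaction as drawn: `O=[C:7]=[C:2](F)F.CC[C:5]#[C:9]C1CCC1>>CC[C:5]1=[C:9](C2CCC2)[C:7](=O)[C:2]1(F)F`.

We read it off together. Two bonds form, C2-C5 and C7-C9, and a four-membered ring closes. C2-C7 drops to a single bond, and C9-C5 is drawn triple on the left of the arrow and double on the right. The step drawn here, read from left to right, is a [2+2] cycloaddition of a ketene with an alkyne to a cyclobutenone.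

The saddle point and the minima on both sides were optimised at B3LYP-D3(BJ)/def2-SVP, and every other level we use today is a single point on those geometries. So we have two questions on the board. How high is the saddle point between these structures? And how far does that number differ from level to level?

Unless the sentence names something else, read every energy as electronic energy at B3LYP-D3(BJ)/def2-SVP in the gas phase and every barrier as measured from the complex of the two partners. At the saddle point, the calculation has a barrier of 4.3 kcal/mol above the complex of the two partners, in electronic energy at B3LYP-D3(BJ)/def2-SVP in the gas phase. For the step as a whole we write down a reaction energy that comes to -68.3 kcal/mol between the minima at the two ends of the path, in electronic energy at B3LYP-D3(BJ)/def2-SVP in the gas phase.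

Now the geometries stay where they are. Three single points share a density functional and differ in basis set. The first of the three yields a barrier of 5.2 kcal/mol above the complex of the two partners, in electronic energy at M06-2X/6-31G(d)//B3LYP-D3(BJ)/def2-SVP in the gas phase. For the two ends of the path it yields a reaction energy that comes to -70.8 kcal/mol between the minima at the two ends of the path, in electronic energy at M06-2X/6-31G(d)//B3LYP-D3(BJ)/def2-SVP in the gas phase. Going from B3LYP-D3(BJ)/def2-SVP to M06-2X/6-31G(d)//B3LYP-D3(BJ)/def2-SVP, in electronic energy in the gas phase, moves the barrier, counted from the complex of the two partners, by 0.9 kcal/mol: the two values count as about the same.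

What about the second basis set? Here we find a barrier of 4.7 kcal/mol above the complex of the two partners, in electronic energy at M06-2X/6-311+G(d,p)//B3LYP-D3(BJ)/def2-SVP in the gas phase. Beside it we put a reaction energy that comes to -68.2 kcal/mol between the minima at the two ends of the path, in electronic energy at M06-2X/6-311+G(d,p)//B3LYP-D3(BJ)/def2-SVP in the gas phase. Going from B3LYP-D3(BJ)/def2-SVP to M06-2X/6-311+G(d,p)//B3LYP-D3(BJ)/def2-SVP, in electronic energy in the gas phase, moves the barrier, counted from the complex of the two partners, by 0.4 kcal/mol: the two values count as about the same.

The third basis set brings a barrier of 5.5 kcal/mol above the complex of the two partners, in electronic energy at M06-2X/def2-TZVP//B3LYP-D3(BJ)/def2-SVP in the gas phase. Its partner on the board is a reaction energy that comes to -66.5 kcal/mol between the minima at the two ends of the path, in electronic energy at M06-2X/def2-TZVP//B3LYP-D3(BJ)/def2-SVP in the gas phase. Going from B3LYP-D3(BJ)/def2-SVP to M06-2X/def2-TZVP//B3LYP-D3(BJ)/def2-SVP, in electronic energy in the gas phase, raises the barrier, counted from the complex of the two partners, by 1.2 kcal/mol.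

Next we turn to another functional, on the second basis set again. That single point brings a barrier of 4.8 kcal/mol above the complex of the two partners, in electronic energy at ωB97X-D/6-311+G(d,p)//B3LYP-D3(BJ)/def2-SVP in the gas phase. We add a reaction energy that comes to -73.5 kcal/mol between the minima at the two ends of the path, in electronic energy at ωB97X-D/6-311+G(d,p)//B3LYP-D3(BJ)/def2-SVP in the gas phase. Going from B3LYP-D3(BJ)/def2-SVP to ωB97X-D/6-311+G(d,p)//B3LYP-D3(BJ)/def2-SVP, in electronic energy in the gas phase, moves the barrier, counted from the complex of the two partners, by 0.5 kcal/mol: the two values count as about the same.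

One more functional remains, this time on the third basis set. We write up a barrier of 0.6 kcal/mol above the complex of the two partners, in electronic energy at PBE0-D3(BJ)/def2-TZVP//B3LYP-D3(BJ)/def2-SVP in the gas phase. Next to it goes a reaction energy that comes to -75.3 kcal/mol between the minima at the two ends of the path, in electronic energy at PBE0-D3(BJ)/def2-TZVP//B3LYP-D3(BJ)/def2-SVP in the gas phase. Going from B3LYP-D3(BJ)/def2-SVP to PBE0-D3(BJ)/def2-TZVP//B3LYP-D3(BJ)/def2-SVP, in electronic energy in the gas phase, lowers the barrier, counted from the complex of the two partners, by 3.7 kcal/mol.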